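`C[C:4]#[N+:1][N-:2][C:8](F)=[CH2:5]>>C[C:4]1=[N:1][N:2]=[C:8](F)[CH2:5]1`

`COC(=O)c1ccc([C:8](=[CH2:5])[N-:2][N+:1]#[C:4]C)cc1>>COC(=O)c1ccc([C:8]2=[N:2][N:1]=[C:4](C)[CH2:5]2)cc1`

The pair shown is made of two reactions of a single class: from left to right as drawn, a 1,5-electrocyclisation of an N-vinyl nitrile imine each time.

One thing differs between the two drawings: the group on C8, a fluorine atom in the fluoro member and a 4-(methoxycarbonyl)phenyl group in the 4-(methoxycarbonyl)phenyl member. On the left-hand side of each reaction stands an open chain, read from the methyl group: C4, N1, N2, C8 and C5, with C5 as a methylene end. C4-N1 is drawn as a triple bond, N1 carries a positive formal charge, N2 carries a negative one, and C8-C5 is a double bond. On the right-hand side stands a five-membered ring. The new bond is C4-C5, and it closes that ring. C8-C5 drops to a single bond. N2-C8 rises to a double bond. C4-N1, triple on the left-hand side, is a double bond on the right-hand side. No pair of atoms loses its bond entirely, and the formal charges on N1 and N2 are gone. These changes are the same in both members.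

The changed group sits directly on C8 on both sides, and C8 is an atom whose bonds change: it is an end of C8-C5 and of N2-C8, and it stands next to C5, one end of the new bond. On the right-hand side the group hangs off the ring at C8. In the 4-(methoxycarbonyl)phenyl member, one carbon of the benzene ring is bonded to C8, and the ester group stands para to that carbon, further off from the atoms whose bonds change.

What is compared throughout is the reaction energy at B3LYP-D3(BJ)/def2-SVP in the gas phase; both reaction energies are defined alike: the difference between the reactant and the product, each at its lowest located minimum, with the left-hand side subtracted; which member has the lower, that is the more negative, reaction energy is said only for differences above 1.0 kcal/mol; neither kind of energy has structures of its own: structures and harmonic frequencies are those of B3LYP-D3(BJ)/def2-SVP; zero-point correction means adding, for each molecule, the energy that its harmonic vibrations keep at absolute zero.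

Taken in electronic energy, the reaction energy is -36.5 kcal/mol in the fluoro member's case and -41.3 kcal/mol in the 4-(methoxycarbonyl)phenyl member's: the 4-(methoxycarbonyl)phenyl member is lower in reaction energy by 4.8 kcal/mol.

For the reaction energy in the zero-point-corrected energy the calculation returns -34.7 kcal/mol for the fluoro member and -39.7 kcal/mol for the 4-(methoxycarbonyl)phenyl member; the difference comes to 5.0 kcal/mol, and the lower value belongs to the 4-(methoxycarbonyl)phenyl member.

Run the 4-(methoxycarbonyl)phenyl member's reaction forwards and the fluoro member's backwards, on paper: the energy of that exchange is the 4-(methoxycarbonyl)phenyl member's reaction energy less the fluoro member's.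

From electronic energy to the zero-point-corrected energy, +1.8 kcal/mol is the shift of the fluoro member's reaction energy and +1.6 kcal/mol that of the 4-(methoxycarbonyl)phenyl member's; the difference reads -4.8 kcal/mol in electronic energy and -5.0 kcal/mol in the zero-point-corrected energy and so changes by 0.2 kcal/mol.

From 59 reactions of this class 86 pairs were formed and counted: signs aside, the median is 1.6 kcal/mol for a reaction energy's shift and 0.1 kcal/mol for a difference's change, and 0.2 kcal/mol bounds the change in eight pairs out of ten; 54 pairs can be ranked in electronic energy, and in the zero-point-corrected energy the ranking is unchanged in 52, reversed in none and lost, as too close, in 2; this pair is part of that count.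

For a pair of the class that was not counted, take the difference as it stands in electronic energy and use that value in the zero-point-corrected energy: eight pairs out of ten stay within 0.2 kcal/mol; of the 54 ranked pairs the ranking survives in 52; the 0.1 kcal/mol of a difference compares with 1.6 kcal/mol for a reaction energy on its own: at least double; whether the harmonic treatment is right in itself, these counts do not say.

Held against that rule, this pair's difference changes by 0.2 kcal/mol, within the rule's 0.2 kcal/mol; the 4-(methoxycarbonyl)phenyl member stays the lower member, in electronic energy and in the zero-point-corrected energy.

How often such an estimate holds was counted on some computed cases of the class; for further cases it may hold less often.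

The electronic reaction energies are better taken from ωB97M-V/def2-TZVP, which on the same geometries gives -48.0 kcal/mol for the fluoro member and -51.7 kcal/mol for the 4-(methoxycarbonyl)phenyl member.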